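Take the step `CCC[C:4]([CH:9]=[CH2:5])=[CH2:1].CO/[CH:7]=[CH:2]/C#N>>CCC[C:4]1=[CH:9][CH2:5][C@H:2](C#N)[C@@H:7](OC)[CH2:1]1` and read what sits on the reacting atoms. C7 carries a methoxy group, C2 carries a cyano group, and a double bond joins the two. In the other molecule, C1 and C5 are bare methylene ends, and C4, next to C1, bears the propyl chain.

The step drawn here, read from left to right, is a Diels-Alder reaction.

Which bonds change? C5-C2 and C1-C7 form. C2-C7 drops to a single bond, as do C5-C9 and C4-C1, while C9-C4 rises to a double bond. The path runs through an exo transition state, with six reacting atoms in its ring.

How high should the barrier be? The forecaster reasoned that the cyano group would activate the alkene. It reasoned that the methoxy group would blunt that activation. The propyl group should help a little. From the structures one would expect the diene to pay for taking up its s-cis shape. The forecaster expected an ordinary concerted barrier.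

And the reaction energy? The forecaster reasoned that trading two pi bonds for two sigma bonds would be strongly downhill. It expected lost conjugation of the alkene with the methoxy and cyano groups to trim that slightly.

Now fix your terms: unless something else is named, an energy here is an electronic energy at ωB97M-V/def2-TZVP on geometries from B3LYP-D3(BJ)/def2-SVP in the gas phase and a barrier is counted from the separated molecules. The calculation arrives at a barrier that comes to 25.2 kcal/mol in electronic energy above the separated molecules at ωB97M-V/def2-TZVP//B3LYP-D3(BJ)/def2-SVP in the gas phase. The blind forecast of 22.0 kcal/mol for the barrier in electronic energy above the separated molecules at ωB97M-V/def2-TZVP//B3LYP-D3(BJ)/def2-SVP in the gas phase was 3.2 kcal/mol too low.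

Is that the only number you could call the barrier? Look at the kinds of energy in turn. With zero-point energy you have a barrier that comes to 26.3 kcal/mol in electronic energy with zero-point energy above the separated molecules at ωB97M-V/def2-TZVP//B3LYP-D3(BJ)/def2-SVP in the gas phase. Enthalpy comes next, with a barrier that comes to 25.7 kcal/mol in enthalpy above the separated molecules at ωB97M-V/def2-TZVP//B3LYP-D3(BJ)/def2-SVP in the gas phase. Then comes free energy, with a barrier that comes to 39.3 kcal/mol in free energy (harmonic, 1 atm) above the separated molecules at ωB97M-V/def2-TZVP//B3LYP-D3(BJ)/def2-SVP in the gas phase.

What about the soft vibrations? The treatment of low modes after Grimme gives each vibration an entropy between that of a harmonic oscillator and that of a free rotor, the softer the vibration the closer to the rotor, while zero-point energy and enthalpy stay harmonic. That treatment brings a barrier that comes to 40.1 kcal/mol in free energy (low modes after Grimme, 1 atm) above the separated molecules at ωB97M-V/def2-TZVP//B3LYP-D3(BJ)/def2-SVP in the gas phase.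

And the standard state? The harmonic treatment now gives a barrier that comes to 37.4 kcal/mol in free energy (harmonic, 1 M) above the separated molecules at ωB97M-V/def2-TZVP//B3LYP-D3(BJ)/def2-SVP in the gas phase. With low modes after Grimme, you get a barrier that comes to 38.2 kcal/mol in free energy (low modes after Grimme, 1 M) above the separated molecules at ωB97M-V/def2-TZVP//B3LYP-D3(BJ)/def2-SVP in the gas phase.

Now turn to the level of theory: keeping the structures of the saddle point and of the minima on both sides as B3LYP-D3(BJ)/def2-SVP gave them, the barrier in electronic energy above the separated molecules in the gas phase is 19.3 kcal/mol at B3LYP-D3(BJ)/def2-SVP, 19.5 kcal/mol at PBE0-D3(BJ)/def2-TZVP, 22.8 kcal/mol at ωB97X-D/def2-SVP, 26.1 kcal/mol at ωB97X-D/def2-TZVP and 25.2 kcal/mol at ωB97M-V/def2-TZVP. Take the shifts one at a time. In electronic energy in the gas phase, the change from B3LYP-D3(BJ)/def2-SVP to PBE0-D3(BJ)/def2-TZVP//B3LYP-D3(BJ)/def2-SVP moves the barrier, counted from the separated molecules, by 0.2 kcal/mol: the two values count as about the same. Next, in electronic energy in the gas phase, the change from B3LYP-D3(BJ)/def2-SVP to ωB97X-D/def2-SVP//B3LYP-D3(BJ)/def2-SVP raises the barrier, counted from the separated molecules, by 3.5 kcal/mol. And in electronic energy in the gas phase, the change from B3LYP-D3(BJ)/def2-SVP to ωB97X-D/def2-TZVP//B3LYP-D3(BJ)/def2-SVP raises the barrier, counted from the separated molecules, by 6.8 kcal/mol.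

Where does the step lead? The step has a reaction energy that comes to -42.5 kcal/mol in electronic energy between the separate, relaxed molecules of the two sides at ωB97M-V/def2-TZVP//B3LYP-D3(BJ)/def2-SVP in the gas phase. The blind forecast of -40.0 kcal/mol for the reaction energy in electronic energy between the separate, relaxed molecules of the two sides at ωB97M-V/def2-TZVP//B3LYP-D3(BJ)/def2-SVP in the gas phase was 2.5 kcal/mol too high. The path has a reaction energy that comes to -32.4 kcal/mol in electronic energy between the minima at the two ends of the path at ωB97M-V/def2-TZVP//B3LYP-D3(BJ)/def2-SVP in the gas phase. The same path also has a reaction energy that comes to -28.4 kcal/mol in electronic energy between the minima at the two ends of the path at B3LYP-D3(BJ)/def2-SVP in the gas phase.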